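Notes to self, one step to walk through: `FC(F)(F)[C:2]#[N+:7][O-:6].CC[C:5](C)=[S:8]>>CC[C@:5]1(C)[O:6][N:7]=[C:2](C(F)(F)F)[S:8]1`.

Start with the drawing. C2 carries the trifluoromethyl group and is triple-bonded to N7, which has the positive formal charge. O6 sits on N7 and has the negative formal charge. C5 carries a methyl group and an ethyl group and is double-bonded to S8. Partner A is `[O-:6][N+:7]#[C:2]C(F)(F)F`, which bears C2, O6 and N7, and partner B is `CC[C:5](C)=[S:8]`, which bears C5 and S8. As drawn, from left to right, this step is a 1,3-dipolar cycloaddition of a nitrile oxide to a thiocarbonyl group.

Two bonds form, C2-S8 and O6-C5, and they close a ring of five atoms: C2, S8, C5, O6 and N7. S8-C5 drops to a single bond. C2-N7 is drawn triple on the left and double on the right. Open questions for me: do the two new bonds change in one stretch of the path or in two, and which one moves ahead? How far has each come at the saddle point? Which partner gives electrons?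

Now the transition state. The optimised structure has lengths of 2.42 Å for C2-S8 and 2.57 Å for O6-C5 at the transition state. For comparison, the finished ring has C2-S8 at 1.76 Å at the product end of the path and O6-C5 at 1.45 Å. The path runs in one stage, and along the path C2-S8 changes before O6-C5.

How far has each bond come? By bond order is meant the Wiberg bond order in the IAO basis, by charge the IAO charge, at B3LYP-D3(BJ)/def2-SVP. C2-S8 stands at 26% of its change in bond order at the transition state, and O6-C5 stands at 15% of its change in bond order. On average the two forming bonds stand at 21% of their change in bond order, and the transition state is early. Among the bonds already in the drawing, the calculation has C2-N7 with a bond order of 2.12 at the transition state, S8-C5 with a bond order of 1.64 and O6-N7 with a bond order of 1.45.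

On the electrons: partner B has given up 0.09 e of charge at the transition state, and partner A has taken up 0.09 e of charge at the transition state. On the orbital side, the gap from the HOMO of partner A to the LUMO of partner B at B3LYP-D3(BJ)/def2-SVP, 6.5 eV, is larger than the gap from the HOMO of partner B to the LUMO of partner A at B3LYP-D3(BJ)/def2-SVP, 4.9 eV.

How high is the climb? Unless something else is named, an energy here is an electronic energy at PBE0-D3(BJ)/def2-SVP on geometries from B3LYP-D3(BJ)/def2-SVP in the gas phase, and a barrier is counted from the separated molecules. The calculation gives a barrier in electronic energy above the separated molecules at PBE0-D3(BJ)/def2-SVP//B3LYP-D3(BJ)/def2-SVP in the gas phase that comes to 0.8 kcal/mol. Beside it stands a barrier in electronic energy above the complex of the two partners at PBE0-D3(BJ)/def2-SVP//B3LYP-D3(BJ)/def2-SVP in the gas phase that comes to 6.9 kcal/mol. Keep basis-set superposition in mind: with a double-zeta basis, partners that sit close use each other's basis functions, so the complex and the saddle point both come out a few kcal/mol too low relative to the separated molecules.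

What does it cost to bend each partner into shape? The electronic distortion energy of partner B at B3LYP-D3(BJ)/def2-SVP in the gas phase, 1.4 kcal/mol, is smaller than that of partner A, 12.0 kcal/mol. Set against that stands an electronic interaction energy of -13.1 kcal/mol between the two distorted partners at the transition state at B3LYP-D3(BJ)/def2-SVP in the gas phase.

Where does the step end? The step closes with a -51.6 kcal/mol reaction energy in electronic energy between the separate, relaxed molecules of the two sides at PBE0-D3(BJ)/def2-SVP//B3LYP-D3(BJ)/def2-SVP in the gas phase.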